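Bonds to make and bonds to break, named by their atom labels: that is where you start, and you read them off `[Cl:8][C:7][Cl:2].Br[C:9]#[CH:6]>>Br[C:9]1=[CH:6][C@:7]1([Cl:8])[Cl:2]`. The step drawn here, read from left to right, is an addition of a singlet carbene to an alkyne (a cyclopropene forms).

What are the two molecules? On the left you have `[Cl:8][C:7][Cl:2]`, the carbene. Its carbon, C7, carries two chlorine atoms, Cl8 and Cl2, and as drawn it has no other bond. Beside it stands `[CH:6]#[C:9]Br`, an alkyne of two carbons, with its triple bond between C6 and C9. What sits on those two carbons? C9 carries a bromine atom and C6 carries a hydrogen atom, and each has no other substituent.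

Which bonds have to be made? Count them from C7, the one carbon of the carbene. C7-C6 forms. C7-C9 forms. Those are the two new bonds, and C7 is an end of each. And which bonds have to be broken? None of them: no atom leaves either molecule. Left and right hold the same atoms, three carbons, two chlorines, one bromine and one hydrogen. What becomes of the triple bond, then? C6-C9 drops to a double bond, still between the same two carbons.

What do you find on the right? You find `[Cl:8][C:7]1([Cl:2])[CH:6]=[C:9]1Br`, with a new three-membered ring of C7, C6 and C9 and the double bond C6-C9 inside that ring. C7 now bears two ring bonds and its two chlorine atoms, while C9 keeps the bromine atom and C6 the hydrogen atom.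

Gas phase, electronic energies, barriers from the complex of the two partners; the geometries come from B3LYP-D3(BJ)/def2-SVP. The two molecules first bind to a complex that lies 3.8 kcal/mol below them at B3LYP-D3(BJ)/def2-SVP; from the separated molecules the saddle point stands at 1.8 kcal/mol: the barriers here count from the complex, where the climb starts. Keep basis-set superposition in mind: with a double-zeta basis, partners that sit close use each other's basis functions, so the complex and the saddle point both come out a few kcal/mol too low relative to the separated molecules. Between B3LYP-D3(BJ)/def2-SVP and ωB97M-V/def2-TZVP this step's barrier moves by +3.4 kcal/mol: from 5.6 kcal/mol to 9.0 kcal/mol. The class's own record, 111 steps computed alike: a median move of +3.5 kcal/mol, eight of ten from +2.4 kcal/mol to +5.5 kcal/mol: this step lies inside that span. The barrier at B3LYP-D3(BJ)/def2-SVP with the class's median added came within 2.0 kcal/mol of the barrier at ωB97M-V/def2-TZVP in eight of ten or more of these steps: allow for as much on a next step of the class. For this step too the sum came within the allowance: 9.1 kcal/mol, 0.1 kcal/mol from its barrier at ωB97M-V/def2-TZVP; with nothing added the two barriers lie 3.4 kcal/mol apart; this step is one of the 111 steps counted.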